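`O=[S@@:8]1[CH2:7][CH:9]=[CH:3][C@H:4](c2ccoc2)[O:1]1`

The reactant is a six-membered ring in which the sulfur atom S8 carries an exocyclic oxygen and is bonded to the ring oxygen O1 and to the methylene carbon C7. O1 is bonded in turn to C4, which bears a furan ring and a single hydrogen. C4 is joined to C3, and a double bond links C3 to C9, which closes the ring through C7. The step as drawn is `O=[S@@:8]1[CH2:7][CH:9]=[CH:3][C@H:4](c2ccoc2)[O:1]1>>O=[S:8]=[O:1].c1cc(/[CH:4]=[CH:3]\[CH:9]=[CH2:7])co1`. As drawn, from left to right, this step is a retro-hetero-Diels-Alder loss of sulfur dioxide from a sultine to a diene. Two bonds break, C7-S8 and C4-O1. C9-C3 drops to a single bond, C7-C9 and C3-C4 rise to double bonds, and O1-S8 gains double-bond character.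

The forecaster reasoned that sulfur dioxide would be a good leaving fragment and that the ring bonds to sulfur and oxygen would be weak compared with ordinary carbon-carbon bonds. The barrier should therefore lie below that of an all-carbon analogue, and the conjugating furan ring should lower it somewhat. For the reaction energy, the forecaster reasoned that two single bonds would be given up for one new pi bond and the stable double bonds of sulfur dioxide. The balance should be uphill in electronic energy, with a conjugated diene among the products.

The level is ωB97M-V/def2-TZVP//B3LYP-D3(BJ)/def2-SVP in the gas phase and the energies are given in electronic energy, unless something else is named; a barrier is counted from the reactant at its lowest located minimum. The transition state computed for this step is the exo one. The calculation arrives at a barrier in electronic energy above the reactant at its lowest located minimum at ωB97M-V/def2-TZVP//B3LYP-D3(BJ)/def2-SVP in the gas phase that comes to 27.4 kcal/mol. On the height of the climb, the blind forecast of 26.5 kcal/mol for the barrier in electronic energy above the reactant at its lowest located minimum at ωB97M-V/def2-TZVP//B3LYP-D3(BJ)/def2-SVP in the gas phase lies 0.9 kcal/mol under the calculated value and counts as a hit.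

Zero-point energy is the vibrational energy that a molecule keeps even in its lowest vibrational state. With this term included, the step has a barrier in electronic energy with zero-point energy above the reactant at its lowest located minimum at ωB97M-V/def2-TZVP//B3LYP-D3(BJ)/def2-SVP in the gas phase that comes to 25.7 kcal/mol. Enthalpy brings a barrier in enthalpy above the reactant at its lowest located minimum at ωB97M-V/def2-TZVP//B3LYP-D3(BJ)/def2-SVP in the gas phase that comes to 25.9 kcal/mol. Passing to free energy, the step shows a barrier in free energy (harmonic, 1 atm) above the reactant at its lowest located minimum at ωB97M-V/def2-TZVP//B3LYP-D3(BJ)/def2-SVP in the gas phase that comes to 25.6 kcal/mol. The treatment of the low modes comes next and yields a barrier in free energy (low modes after Grimme, 1 atm) above the reactant at its lowest located minimum at ωB97M-V/def2-TZVP//B3LYP-D3(BJ)/def2-SVP in the gas phase that comes to 25.6 kcal/mol. A change of standard state then yields a barrier in free energy (low modes after Grimme, 1 M) above the reactant at its lowest located minimum at ωB97M-V/def2-TZVP//B3LYP-D3(BJ)/def2-SVP in the gas phase that comes to 25.6 kcal/mol.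

Turning to the level of theory, with the saddle point and the minima on both sides kept as optimised at B3LYP-D3(BJ)/def2-SVP, the barrier in electronic energy above the reactant at its lowest located minimum in the gas phase comes to 20.9 kcal/mol at B3LYP-D3(BJ)/def2-SVP, 27.4 kcal/mol at M06-2X/def2-TZVP, 27.5 kcal/mol at ωB97X-D/6-311+G(d,p) and 27.4 kcal/mol at ωB97M-V/def2-TZVP. Set against B3LYP-D3(BJ)/def2-SVP, M06-2X/def2-TZVP//B3LYP-D3(BJ)/def2-SVP raises the barrier, counted from the reactant at its lowest located minimum, by 6.5 kcal/mol, both in electronic energy in the gas phase. Likewise, set against B3LYP-D3(BJ)/def2-SVP, ωB97X-D/6-311+G(d,p)//B3LYP-D3(BJ)/def2-SVP raises the barrier, counted from the reactant at its lowest located minimum, by 6.6 kcal/mol, both in electronic energy in the gas phase.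

The step ends with a reaction energy of 4.9 kcal/mol in electronic energy between the minima at the two ends of the path at ωB97M-V/def2-TZVP//B3LYP-D3(BJ)/def2-SVP in the gas phase. The path also has a reaction energy of 5.8 kcal/mol in electronic energy between the minima at the two ends of the path at B3LYP-D3(BJ)/def2-SVP in the gas phase. The reaction has a reaction energy of 8.0 kcal/mol in electronic energy between the separate, relaxed molecules of the two sides at ωB97M-V/def2-TZVP//B3LYP-D3(BJ)/def2-SVP in the gas phase. The blind forecast of 6.0 kcal/mol for the reaction energy in electronic energy between the separate, relaxed molecules of the two sides at ωB97M-V/def2-TZVP//B3LYP-D3(BJ)/def2-SVP in the gas phase lies 2.0 kcal/mol under the calculated value and counts as a hit.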